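For `Cl[C:8]1=[CH:11][CH2:3][CH2:10][CH:7]=[CH:5]1.O=C1OC(=O)[CH:4]=[CH:6]1>>Cl[c:8]1[cH:11][cH:3][cH:10][cH:7][cH:5]1.O=C1OC(=O)[CH2:4][CH2:6]1`, with H3-C6 and H10-C4 to be made and H3-C3 and C10-H10 to be broken, what does each reacting atom bear at the end, and what is the barrier of the step?

As drawn, from left to right, this step is a transfer of two hydrogens from a dihydroarene to an alkene, drawn as one step.

The molecule that gives up the two hydrogens is `Cl[C:8]1=[CH:11][CH2:3][CH2:10][CH:7]=[CH:5]1`, a six-membered carbon ring with a chlorine on C8. Its ring runs C8, C11, C3, C10, C7, C5 and back to C8. The two double bonds are C8-C11 and C7-C5, and the single bond C5-C8 joins them into a conjugated diene. C3 and C10 are the two saturated ring carbons, neighbours joined by C3-C10, and each is a methylene group. C3 carries H3 and one further hydrogen; C10 carries H10 and one further hydrogen. Those two further hydrogens stay where they are.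

The molecule that takes up the two hydrogens is `O=C1[CH:6]=[CH:4]C(=O)O1`, maleic anhydride, a five-membered ring of the ring oxygen, two carbonyl carbons and the alkene carbons C4 and C6. C6-C4 is the double bond, and C4 and C6 each carry one hydrogen and are each bonded to a carbonyl carbon.

H3 passes from C3 to C6, and H10 passes from C10 to C4. The two molecules share no new carbon-carbon bond. C6-C4 drops to a single bond. C3-C10, C3-C11, C10-C7 and C5-C8 gain double-bond character, and C8-C11 and C7-C5, drawn double, become bonds of a benzene ring. The carbon-chlorine bond at C8 and the two carbonyl groups are the same on both sides as drawn.

New on the right are the benzene ring of chlorobenzene, `Cl[c:8]1[cH:11][cH:3][cH:10][cH:7][cH:5]1`, with one hydrogen on each ring carbon except C8, and succinic anhydride, `O=C1[CH2:6][CH2:4]C(=O)O1`, in which C4 bears the former H10 and C6 bears the former H3, each carbon now a methylene group.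

In this class two molecules meet at the saddle point; level, geometries and harmonic frequencies: B3LYP-D3(BJ)/def2-SVP; ideal gases, 298.15 K, 1 atm each; barriers count from the separated molecules. The Gibbs free energy of activation is the electronic barrier plus the changes in zero-point energy and thermal enthalpy, plus the entropy term, which is minus the temperature times the change in entropy. This reaction's barrier: 18.3 kcal/mol in electronic energy, 26.6 kcal/mol in free energy; the correction is +8.3 kcal/mol. By itself the entropy term is +12.1 kcal/mol: two molecules that moved freely are one unit at the saddle point, and that motion is now vibration. In the 33 reactions counted for this class the median correction is +8.8 kcal/mol, four in five from +8.5 kcal/mol to +9.8 kcal/mol; here it lies under that range. A margin of 1.0 kcal/mol around the electronic barrier plus 8.8 kcal/mol took in at least four in five of these reactions: keep it for a further reaction. Here: 27.1 kcal/mol by the sum, 26.6 kcal/mol by the calculation: 0.5 kcal/mol apart, inside the margin; the margin is the longer of that range's two sides from the median, so a reaction beyond the end nearer the median can still lie inside it. With the geometries unchanged, a better level, ωB97M-V/def2-TZVP, gives this step an electronic barrier of 29.9 kcal/mol.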